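`Cl[C:2]([CH:6]=[CH2:7])=[CH2:5].CC(=O)OC[CH:4]=[O:8]`

For six dienes that differ only in the group on C2 and that all add to one aldehyde, how high is the barrier, and which other quantities change from member to member beside it?

The bonds change in a ring of six atoms: C5, C2, C6 and C7 of the diene, with C4 and O8 of the aldehyde. The chloro member serves as the example, drawn as `Cl[C:2]([CH:6]=[CH2:7])=[CH2:5].CC(=O)OC[CH:4]=[O:8]>>CC(=O)OC[C@@H:4]1[CH2:5][C:2](Cl)=[CH:6][CH2:7][O:8]1`. Its diene is `C=CC(=C)Cl`, and the aldehyde, `CC(=O)OCC=O`, is the partner in all six members.

Going round the ring, C5, the methylene end beside C2, meets the carbonyl carbon C4, and C5-C4 forms. At the far end of the diene, C7 meets the carbonyl oxygen O8, and C7-O8 forms. These two new bonds close the ring. Inside it the drawn bonds shift as well: C5-C2 drops to a single bond, C6-C7 drops to a single bond, C4-O8 drops to a single bond, and C2-C6 rises to a double bond.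

The product of the chloro member is `CC(=O)OC[C@@H:4]1[CH2:5][C:2](Cl)=[CH:6][CH2:7][O:8]1`, drawn with a six-membered ring that contains one oxygen atom. Reading that ring atom by atom, C2 carries the group and stands in a double bond to C6. C5 is now a ring methylene between C2 and C4. C4 carries the acetoxymethyl group and is bonded to O8, and C7 is a ring methylene between C6 and O8.

What differs between the members sits on C2. This atom takes up no new bond itself, yet it stands in the ring, next to C5 and two bonds from C7. The two ends of the diene therefore lie at different distances from the group. The aldehyde is drawn alike in all six members, and so are C5, C6 and C7.

The members fall into three groups by the atom attached to C2. Three members carry a halogen atom there: chloro, as above, fluoro, `[CH2:7]=[CH:6][C:2](=[CH2:5])F`, and bromo, `[CH2:7]=[CH:6][C:2](=[CH2:5])Br`. The methoxy member, `[CH2:7]=[CH:6][C:2](=[CH2:5])OC`, has an oxygen atom on C2, and that oxygen carries a methyl group. Two members have a carbon atom on C2: the methyl member, `C=CC(=C)C`, and the formyl member, `C=CC(=C)C=O`, whose attached carbon has a double bond to an oxygen atom.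

How high is the barrier for each group on C2? Here the level is ωB97M-V/def2-TZVP//B3LYP-D3(BJ)/def2-SVP in the gas phase, energies are told in electronic energy and a barrier is measured from the separated molecules, save where something else is named. The members are compared by their exo transition states, and the endo ones are left out.

For chloro on C2 set beside formyl on C2, the barrier in electronic energy above the separated molecules at ωB97M-V/def2-TZVP//B3LYP-D3(BJ)/def2-SVP in the gas phase for the chloro member, 23.7 kcal/mol, and that for the formyl member, 24.5 kcal/mol, are about the same. For methoxy set beside fluoro, the barrier in electronic energy above the separated molecules at ωB97M-V/def2-TZVP//B3LYP-D3(BJ)/def2-SVP in the gas phase for the methoxy member, 23.0 kcal/mol, is lower than that for the fluoro member, 24.3 kcal/mol. For methyl set beside bromo, the barrier in electronic energy above the separated molecules at ωB97M-V/def2-TZVP//B3LYP-D3(BJ)/def2-SVP in the gas phase for the methyl member, 25.1 kcal/mol, and that for the bromo member, 24.6 kcal/mol, are about the same. Across the six members the calculation shows a range of 2.1 kcal/mol between the lowest and the highest value of the barrier in electronic energy above the separated molecules at ωB97M-V/def2-TZVP//B3LYP-D3(BJ)/def2-SVP in the gas phase in the series.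

Which other quantity changes from member to member? The transition state is the place to look, and the charges come next. By bond order is meant the Wiberg bond order in the IAO basis, by charge the IAO charge, at B3LYP-D3(BJ)/def2-SVP.

C5 is the ring atom next to the group that takes up a new bond. What charge does it carry in each member? In rising order of the charge on C5 at the transition state: the fluoro member, -0.35 e, and the methoxy member, -0.34 e, about the same; the bromo member, -0.31 e, and the chloro member, -0.31 e, and the methyl member, -0.31 e, about the same; the formyl member, -0.28 e.

The next atom to ask about is O8, at the other side of the ring. For the three members with a halogen on C2, the calculation shows -0.46 e on O8 at the transition state of the chloro member, -0.45 e on O8 at the transition state of the fluoro member and -0.44 e on O8 at the transition state of the bromo member. For the other three, it shows -0.52 e on O8 at the transition state of the methoxy member, -0.45 e on O8 at the transition state of the methyl member and -0.42 e on O8 at the transition state of the formyl member.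

How evenly do the two forming bonds change? Among the halogen members there is a synchronicity of 0.80 at the transition state of the chloro member, a synchronicity of 0.85 at the transition state of the fluoro member and a synchronicity of 0.86 at the transition state of the bromo member. The members with oxygen or carbon on C2 have a synchronicity of 0.62 at the transition state of the methoxy member, a synchronicity of 0.84 at the transition state of the methyl member and a synchronicity of 0.89 at the transition state of the formyl member.

Which of the two new bonds has come further? At the transition state of the methoxy member, C7-O8 is less advanced than C5-C4, and at the transition state of the chloro member, C7-O8 is less advanced than C5-C4.

How far has the pair of forming bonds come overall, and where on the path does each transition state stand? Taking the two members with carbon on C2, the two forming bonds have made 39% of their change in bond order on average at the transition state of the methyl member, and the two forming bonds have made 39% of their change in bond order on average at the transition state of the formyl member. The transition state of the methyl member is early, and the transition state of the formyl member is early.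

With oxygen on C2, the two forming bonds have made 41% of their change in bond order on average at the transition state of the methoxy member, and the transition state of the methoxy member is central.

With a halogen on C2, the two forming bonds have made 42% of their change in bond order on average at the transition state of the chloro member, the two forming bonds have made 41% of their change in bond order on average at the transition state of the fluoro member, and the two forming bonds have made 40% of their change in bond order on average at the transition state of the bromo member. For these three, the transition state of the chloro member is central, the transition state of the fluoro member is central, and the transition state of the bromo member is central.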